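`C[C:6](C)=[O+:5][O-:1].COC(=O)CC1([SH:8])CC1`

Look at the reacting atoms in this drawing, and you find two methyl groups on C6 and a carbon of a three-membered ring on S8: `C[C:6](C)=[O+:5][O-:1].COC(=O)CC1([SH:8])CC1>>COC(=O)CC1([S:8][C:6](C)(C)[O:5][OH:1])CC1`. As drawn, from left to right, this step is an addition of the S-H bond of a single thiol molecule across a carbonyl oxide, computed in the gas phase.

Take the carbonyl oxide. C6 carries its two methyl groups and a double bond to O5; O5 bears the formal positive charge, and the terminal O1 bears the formal negative one. And the thiol? S8 carries H8 and stands on a carbon of the cyclopropane ring, and that same ring carbon bears a methylene group, which carries a methyl ester group.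

What do you find on the product side? One molecule, built from both halves. Two bonds are new there: C6-S8 and O1-H8. Which bond is gone? S8-H8, as H8 passes from S8 to O1. C6-O5 drops to a single bond, and the formal charges on O5 and O1 are gone. C6 now has four single bonds: to its two methyl groups, to O5 and to S8. O1 ends in H8, which gives a hydroperoxy group on C6, and S8 joins C6 to the ring carbon.

The two levels differ in how the energy is computed, not in the structures: the geometries are those of B3LYP-D3(BJ)/def2-SVP; each reaction energy is taken between the separate, relaxed molecules of the two sides; the energies are electronic, in the gas phase. At M06-2X/def2-TZVP this step's reaction energy is -40.4 kcal/mol; at ωB97M-V/def2-TZVP it is -39.5 kcal/mol; the shift is +0.9 kcal/mol. In this class, with 92 steps counted, the median shift is +0.9 kcal/mol and eight of ten fall between +0.7 kcal/mol and +1.2 kcal/mol; this step, one of those counted, lies inside that span. On a further step of the class, add 0.9 kcal/mol to the value at M06-2X/def2-TZVP, and the result estimates that step's reaction energy at ωB97M-V/def2-TZVP, usually to within 0.3 kcal/mol (how far that span reaches from its median); what the margin covers is the shift's spread among the counted steps, not the error of either level. On this step -40.4 kcal/mol plus 0.9 kcal/mol gives -39.5 kcal/mol, which is the value computed at ωB97M-V/def2-TZVP to the tenth; taken over unchanged, the value at M06-2X/def2-TZVP would lie 0.9 kcal/mol from the one at ωB97M-V/def2-TZVP.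

How often such an estimate holds was counted on some computed cases of the class; for further cases it may hold less often.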